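In the step `C[C:6]1=[CH:9][C@H:7]2[C:5](c3ccccc3)=[CH:4][C@@H:3]1[C:2](=O)[O:8]2>>O=[C:2]=[O:8].C[c:6]1[cH:3][cH:4][c:5](-c2ccccc2)[cH:7][cH:9]1`, the two bonds that break start from the bridgeheads C3 and C7, each of which carries one hydrogen. C3 holds the carbonyl carbon C2 and stands next to C6, which bears the methyl group. C7 holds the ring oxygen O8 and stands next to C5, which bears the phenyl group. Three bridges of two atoms each join the bridgeheads: C6 with C9, C5 with C4, and C2 with O8. The bonds C3-C2 and C7-O8 break, and O8-C2 rises to a double bond in the departing `O=C=O`. The other product, `Cc1ccc(-c2ccccc2)cc1`, is drawn with the methyl group and the phenyl group at opposite ends of a benzene ring. The step drawn here, read from left to right, is a retro-Diels-Alder loss of carbon dioxide from the bicyclic adduct of a 2-pyrone and an alkyne.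

How high is the saddle point between these two ends? What happens to that number when the kind of energy changes, and what happens when the method changes on unchanged geometries? Throughout, energies are given in electronic energy at ωB97M-V/def2-TZVP//B3LYP-D3(BJ)/def2-SVP in the gas phase, unless something else is named, and a barrier is counted from the reactant at its lowest located minimum. The calculation assigns the step a barrier of 19.3 kcal/mol in electronic energy above the reactant at its lowest located minimum at ωB97M-V/def2-TZVP//B3LYP-D3(BJ)/def2-SVP in the gas phase.

With the zero-point term included, the step shows a barrier of 17.4 kcal/mol in electronic energy with zero-point energy above the reactant at its lowest located minimum at ωB97M-V/def2-TZVP//B3LYP-D3(BJ)/def2-SVP in the gas phase. On the geometry's own level, going from electronic energy to electronic energy with zero-point energy at B3LYP-D3(BJ)/def2-SVP in the gas phase lowers the barrier, counted from the reactant at its lowest located minimum, by 1.9 kcal/mol. Enthalpy comes next, with a barrier of 17.6 kcal/mol in enthalpy above the reactant at its lowest located minimum at ωB97M-V/def2-TZVP//B3LYP-D3(BJ)/def2-SVP in the gas phase. The matching shift on the geometry's own level is this: going from electronic energy to enthalpy at B3LYP-D3(BJ)/def2-SVP in the gas phase lowers the barrier, counted from the reactant at its lowest located minimum, by 1.7 kcal/mol.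

The free energy of activation is the difference in Gibbs free energy between the transition state and the reactant, the quantity that enters the rate constant in transition state theory. The harmonic treatment yields a barrier of 17.2 kcal/mol in free energy (harmonic, 1 atm) above the reactant at its lowest located minimum at ωB97M-V/def2-TZVP//B3LYP-D3(BJ)/def2-SVP in the gas phase. On the geometry's own level, going from electronic energy to free energy (harmonic, 1 atm) at B3LYP-D3(BJ)/def2-SVP in the gas phase lowers the barrier, counted from the reactant at its lowest located minimum, by 2.1 kcal/mol. A separate treatment of the low modes brings a barrier of 17.2 kcal/mol in free energy (low modes after Grimme, 1 atm) above the reactant at its lowest located minimum at ωB97M-V/def2-TZVP//B3LYP-D3(BJ)/def2-SVP in the gas phase. A change of standard state brings a barrier of 17.2 kcal/mol in free energy (harmonic, 1 M) above the reactant at its lowest located minimum at ωB97M-V/def2-TZVP//B3LYP-D3(BJ)/def2-SVP in the gas phase. With both changes applied, the step has a barrier of 17.2 kcal/mol in free energy (low modes after Grimme, 1 M) above the reactant at its lowest located minimum at ωB97M-V/def2-TZVP//B3LYP-D3(BJ)/def2-SVP in the gas phase.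

The method can be changed as well, while the optimised structures stay untouched. With the saddle point and the minima on both sides kept as optimised at B3LYP-D3(BJ)/def2-SVP, the barrier in electronic energy above the reactant at its lowest located minimum in the gas phase comes to 14.9 kcal/mol at B3LYP-D3(BJ)/def2-SVP, 12.9 kcal/mol at B3LYP-D3(BJ)/def2-TZVP, 19.8 kcal/mol at M06-2X/def2-TZVP, 17.1 kcal/mol at PBE0-D3(BJ)/def2-TZVP and 19.3 kcal/mol at ωB97M-V/def2-TZVP. Within one functional, going from B3LYP-D3(BJ)/def2-SVP to B3LYP-D3(BJ)/def2-TZVP//B3LYP-D3(BJ)/def2-SVP, in electronic energy in the gas phase, lowers the barrier, counted from the reactant at its lowest located minimum, by 2.0 kcal/mol. With a change of functional as well, going from B3LYP-D3(BJ)/def2-SVP to M06-2X/def2-TZVP//B3LYP-D3(BJ)/def2-SVP, in electronic energy in the gas phase, raises the barrier, counted from the reactant at its lowest located minimum, by 4.9 kcal/mol. For the remaining hybrid, going from B3LYP-D3(BJ)/def2-SVP to PBE0-D3(BJ)/def2-TZVP//B3LYP-D3(BJ)/def2-SVP, in electronic energy in the gas phase, raises the barrier, counted from the reactant at its lowest located minimum, by 2.2 kcal/mol.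

The step has a reaction energy of -50.0 kcal/mol in electronic energy between the minima at the two ends of the path at B3LYP-D3(BJ)/def2-SVP in the gas phase. The path shows a reaction energy of -44.8 kcal/mol in electronic energy between the minima at the two ends of the path at ωB97M-V/def2-TZVP//B3LYP-D3(BJ)/def2-SVP in the gas phase.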